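The bonds that have to be made and broken can be read off the labelled reaction `CC(C)O[C:4](=[O:9])[CH:2]=[C:10]=[O:8].c1csc([CH:1]=[O:3])c1>>CC(C)O[C:4]1=[CH:2][C:10](=[O:8])[O:3][C@@H:1](c2cccs2)[O:9]1`. Two bonds form, O9-C1 and C10-O3, and none breaks. Four further bonds change order as drawn: C4-C2 rises to a double bond, while O9-C4, C2-C10 and C1-O3 each drop to a single bond.

Start from the left-hand structure. It is an isopropyl ester whose carbonyl carbon C4 carries O9 and is joined to C2; C2 bears one hydrogen and is doubly bonded to the ketene carbon C10, which in turn is doubly bonded to O8. Read along the backbone, O9, C4, C2 and C10 make a chain of four atoms with a double bond at each end and a single bond in the middle. The second molecule is an aldehyde: C1 carries a hydrogen and the thiophene ring and is doubly bonded to O3, so it brings a unit of two atoms.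

If O9 takes C1 at one end of the chain and C10 takes O3 at the other, a ring of six atoms closes, running O9, C4, C2, C10, O3, C1. With the two new bonds in place, the only double bond left in the ring is C4-C2. C10, bonded to two neighbours in the ketene, has three in the product and is now the carbonyl carbon of a cyclic ester, with C10-O8 outside the ring and drawn double on both sides. C4 keeps the isopropoxy oxygen and now has O9 as a second oxygen neighbour, joined by a single bond. C1 ends with two oxygen neighbours, O3 and O9, beside its hydrogen and the thiophene ring, and it is drawn as a stereocentre. The thiophene ring and the isopropyl group appear unchanged on both sides.

No structure was relaxed in a solvent: each number there rests on single points at the gas-phase geometries and is set against the gas phase; energies are electronic, at B3LYP-D3(BJ)/def2-SVP, the barrier counted from the complex of the two partners; 0.5 kcal/mol or less counts as about the same. For this one saddle point the calculation gives a barrier of 8.5 kcal/mol in the gas phase. O3 stands between C1 and C10 in the product as drawn. The conductor-like model raises the barrier by 1.8 kcal/mol in acetonitrile and raises it by 0.9 kcal/mol in toluene. O9 stands between C4 and C1 in the same ring. SMD raises the barrier by 1.1 kcal/mol in acetonitrile and raises it by 0.5 kcal/mol in toluene: the second counts as about the same as in the gas phase. For acetonitrile SMD leaves the barrier 0.7 kcal/mol below the conductor-like model's, the larger of the two gaps between the models. Charges are IAO charges. The labelled atoms are C1 and O3 of the aldehyde group and, in the other molecule, O9, C4, C2, C10 and O8 of the ester and ketene groups; at them O9-C1 and C10-O3 form, C4-C2 rises to a double bond, and O9-C4, C2-C10 and C1-O3 drop to single bonds, while C10-O8 is drawn double on both sides. The labelled atoms bear about as much charge, whatever its sign, at the transition state as at the reactant end of the path. Of every 100 steps computed alike whose labelled atoms bear about as much charge, signs aside, at the transition state, acetonitrile in the conductor-like model lowers the barrier in 46, leaves it about the same in 36 and raises it in 18: this step is one of the 18 with the higher barrier; in SMD acetonitrile raises this step's barrier.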